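How far along its path does the saddle point lie when `C[C@H:4]1[O:3][CH:8]=[C:6]1c1ccco1>>C/[CH:4]=[C:6](\c1ccco1)[CH:8]=[O:3]` runs, and does this step go with its class?

Start with the bonds that have to change: O3-C4 breaks, O3-C8 rises to a double bond, C6-C4 rises to a double bond, and C8-C6 drops to a single bond. No new link between atoms forms; one bond breaks and the other three only change their order.

As drawn, from left to right, this step is a four-electron ring opening of a 2H-oxete.

Now read the reactant atom by atom: `C[C@H:4]1[O:3][CH:8]=[C:6]1c1ccco1`. Its oxete ring has four members, running O3, C4, C6, C8 and back to O3. The double bond of that ring joins C6 and C8. C4 is the saturated ring carbon, a stereocentre as drawn, and it bears a methyl group and a hydrogen. C6 bears a furan ring, attached through the furan carbon next to the furan oxygen. C8 bears a single hydrogen and is bonded to the ring oxygen O3. So the furan group stands on the alkene carbon next to C4, and the methyl group stands on the carbon that holds O3 at the breaking bond.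

Then read the product: `C/[CH:4]=[C:6](/[CH:8]=[O:3])c1ccco1`. With O3-C4 broken, the ring is open, and the four atoms form a chain running O3, C8, C6, C4. O3 is now the oxygen of an aldehyde group, bonded to C8 alone, and C8 keeps its hydrogen. C6 still carries the furan ring, and it is bonded to both C4 and C8 on each side of the arrow. C4 keeps its methyl group and its hydrogen; it is a stereocentre in the reactant and an alkene carbon in the product. The bonds inside the furan ring and inside the methyl group stay as drawn on both sides. These are the atoms to watch along the path from the oxete to the aldehyde.

Energies are electronic, at B3LYP-D3(BJ)/def2-SVP in the gas phase, counted from the minimum at the reactant end of the path; how far a bond has come means the share made of its change in Wiberg bond order between the path's two ends. 23.0 kcal/mol up to the saddle point, -24.2 kcal/mol from end to end of the path. At the saddle point O3-C4 measures 2.00 Å (bond order 0.50). At the saddle point the breaking bond has come 47% of its way; its class, 209 steps computed alike, has a median of 48%, with eight of ten from 45% to 57%: this step lies inside that span. Of these steps the half with a reaction energy of -27.6 kcal/mol or under has its saddle points at a median of 48%, the other half at 50%: 2 points apart, the more downhill half the less far along, but step by step the tie is weak (a correlation of +0.23 between reaction energy and progress; under +0.50): in this class the two halves do not part clearly; this step is of the less downhill half. Over 87 classes computed alike the classes' saddle points lie at a median of 27% in the most downhill third of the classes, by their median reaction energies (-107.9 kcal/mol to -31.5 kcal/mol), of 39% in the middle third and of 51% in the third at the uphill end (-9.5 kcal/mol to +39.7 kcal/mol); this step's class, at -27.6 kcal/mol, stands in the middle third; for related steps textbooks know this direction, the more downhill the earlier the saddle point, as the Hammond postulate. In this step's class the bonds have come within 9 points of the class's median in eight of ten or more of the steps: so much to allow for on a next step of the class.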